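Notes to self, starting from the drawing. In the lactone `CN(C)C(=O)[C@:8]1(C)[CH2:4][O:3][C:6]1=O`, C8 carries a methyl group and a dimethylamide group, the latter attached through its carbonyl carbon, and its other two bonds are ring bonds, one to the methylene carbon C4 and one to the carbonyl carbon C6. The labelled step is `CN(C)C(=O)[C@:8]1(C)[CH2:4][O:3][C:6]1=O>>CN(C)C(=O)[C:8](C)=[CH2:4].O=[C:6]=[O:3]`. The step drawn here, read from left to right, is a loss of carbon dioxide from a beta-lactone ([2+2] cycloreversion to an alkene).

The reactant is one neutral molecule with one ring of four members. Going round it: C8, C4, O3, C6, and C6 is bonded back to C8. C4 bears two hydrogens and nothing else beyond its two ring bonds. O3 is the ring oxygen, singly bonded to C4 and to C6. C6 bears the exocyclic carbonyl oxygen, which makes C6, O3 and that oxygen the ester linkage of the lactone. C8 has no hydrogen: its four neighbours are all carbons, namely the methyl carbon, the amide carbonyl carbon, C4 and C6, and the drawing marks it as a stereocentre. The nitrogen of the dimethylamide group carries two methyl groups, and no atom of that group is among the labelled ones.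

Two bonds break, C8-C6 and C4-O3, and these two ring bonds share no atom. The other two ring bonds stay: C8-C4 rises to a double bond, and O3-C6 rises to a double bond. All four ring atoms are involved, and no bond to hydrogen changes.

The one molecule becomes two, and neither has a ring. The alkene `[CH2:4]=[C:8](C)C(=O)N(C)C` has a methylene end at C4, and its C8 bears the methyl and dimethylamide groups, with the stereocentre gone. In carbon dioxide `O=[C:6]=[O:3]`, C6 bears O3 and the former carbonyl oxygen.

In this class one molecule passes through the saddle point; level, geometries and harmonic frequencies: B3LYP-D3(BJ)/def2-SVP; an ideal gas, 298.15 K, 1 atm; barriers count from the reactant at its lowest located minimum. A Gibbs free energy of activation adds to the electronic barrier the changes in zero-point energy, thermal enthalpy and, times minus the temperature, entropy. A correction of -3.4 kcal/mol leads from 40.6 kcal/mol in electronic energy to 37.2 kcal/mol in free energy. By itself the entropy term is -1.0 kcal/mol: on one molecule's way to the saddle point, translation and nearly all rotation stay as they were. 170 reactions of the class are counted: their median correction is -2.9 kcal/mol, and four of five run from -3.4 kcal/mol to -2.3 kcal/mol; here it lies at the lower end of that range. Among these reactions a correction of -2.9 kcal/mol brought the electronic barrier to the one in free energy, within a margin of 0.6 kcal/mol, in at least four cases in five. For this reaction the median correction gives 37.7 kcal/mol, the computed barrier 37.2 kcal/mol: a gap of 0.5 kcal/mol, inside the margin.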